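Look at the drawn structures before anything else, and ask yourself which groups sit on or next to the reacting atoms. Take the hydroxy member, `C[c:5]1[c:3](N)[n:1]o[c:4]1O`. You have a five-membered ring holding one oxygen and one nitrogen side by side. N1 is the ring nitrogen, C3 next to it carries an amino group, C5 carries a methyl group, and C4 is the carbon bonded to the ring oxygen. That much is common to all four members.

What happens in the reaction? Written out for the hydroxy member it is `C[c:5]1[c:3](N)[n:1]o[c:4]1O>>C[C:5]1=[C:3](N)[N:1]2O[C:4]21O`. C4 reaches across the ring and the bond C4-N1 forms. The product then contains a three-membered ring of carbon, nitrogen and oxygen, fused to a four-membered ring. As drawn, C3-C5 rises to a double bond.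

Where do the members differ? Only in the group on C4, the very carbon that takes up the new bond. In `C[c:5]1[c:3](N)[n:1]o[c:4]1O` it is a hydroxy group, in `C[c:4]1o[n:1][c:3](N)[c:5]1C` a methyl group, in `C[c:5]1[cH:4]o[n:1][c:3]1N` a plain hydrogen, and in `C[c:5]1[c:3](N)[n:1]o[c:4]1N` a second amino group. You can sort them by the atom attached to C4: two members attach a heteroatom with a lone pair there, the other two a carbon or a hydrogen.

Now suppose you had only these drawings. The forecaster pictured the step as an attack of C4 on N1 within the ring. It reasoned that anything raising electron density at C4 should make the step easier. It reasoned likewise that anything steadying a four-coordinate carbon flanked by oxygen and nitrogen should help. The forecaster judged the amino group to be the strongest donor of the set, so its barrier was expected to be the smallest. The hydroxy group was expected to act the same way but more weakly, and would come next. The methyl group was thought to give only weak donation, so it should come third. The hydrogen member was expected to lack all of these aids and would need the greatest climb.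

Before any energy, one convention: energies are given in electronic energy at ωB97M-V/def2-TZVP//B3LYP-D3(BJ)/def2-SVP in the gas phase, unless something else is named, and a barrier is counted from the minimum at the reactant end of the path. On the ranking of the four, the blind forecast that the barriers would rise in the order the amino member, the hydroxy member, the methyl member and the hydrogen member holds: in rising order of the barrier in electronic energy above the minimum at the reactant end of the path at ωB97M-V/def2-TZVP//B3LYP-D3(BJ)/def2-SVP in the gas phase: the amino member, 72.2 kcal/mol; the hydroxy member, 75.2 kcal/mol; the methyl member, 88.7 kcal/mol; the hydrogen member, 93.0 kcal/mol. The calculation leaves a range of 20.8 kcal/mol between the lowest and the highest value of the barrier in electronic energy above the minimum at the reactant end of the path at ωB97M-V/def2-TZVP//B3LYP-D3(BJ)/def2-SVP in the gas phase in the series.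

Which other quantity changes from member to member? Start with the reaction energies, which come out in rising order of the reaction energy in electronic energy between the minima at the two ends of the path at ωB97M-V/def2-TZVP//B3LYP-D3(BJ)/def2-SVP in the gas phase: the hydroxy member, 61.5 kcal/mol; the amino member, 63.2 kcal/mol; the methyl member, 65.3 kcal/mol; the hydrogen member, 66.8 kcal/mol.

Among the four members, in five of the six pairs that differ in both, the lower barrier in electronic energy above the minimum at the reactant end of the path at ωB97M-V/def2-TZVP//B3LYP-D3(BJ)/def2-SVP in the gas phase goes with the lower reaction energy between the minima at the two ends of the path, in the other one with the higher.

Next, how close have the two reacting atoms come at the saddle point? The optimised structures give, in rising order of the length of C4-N1 at the transition state: the amino member, 1.79 Å, and the hydroxy member, 1.82 Å, about the same; the hydrogen member, 1.86 Å, and the methyl member, 1.87 Å, about the same. Two members belong together here: the transition state of the amino member is central, and the transition state of the hydroxy member is central. For the other two, the transition state of the methyl member is early, and the transition state of the hydrogen member is early.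

And the C4-N1 distance at the transition state, does it go along with the barrier?

Among the four members, in every pair that differs in both, the lower barrier in electronic energy above the minimum at the reactant end of the path at ωB97M-V/def2-TZVP//B3LYP-D3(BJ)/def2-SVP in the gas phase goes with the shorter C4-N1 distance at the transition state; in two further pairs the barrier differs though that distance does not.

Charges come next, and they need their own convention: bond orders are Wiberg bond orders in the IAO basis and charges are IAO charges, at B3LYP-D3(BJ)/def2-SVP. At the substituted carbon the members stand in rising order of the charge on C4 at the transition state: the hydrogen member, 0.30 e; the methyl member, 0.43 e; the amino member, 0.46 e; the hydroxy member, 0.56 e.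

Among the four members, in five of the six pairs that differ in both, the lower barrier in electronic energy above the minimum at the reactant end of the path at ωB97M-V/def2-TZVP//B3LYP-D3(BJ)/def2-SVP in the gas phase goes with the more positive charge on C4 at the transition state, in the other one with the less positive.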